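`C=[N:7][C:8]1=[N:9][CH2:1]1.N=[C:5]=[O:6]`

Look at the ring of atoms in which the bonds change: at the saddle point the reacting atoms form a ring of six, made of C1, O6, C5, N7, C8 and N9. You can trace it in the labelled reaction `C=[N:7][C:8]1=[N:9][CH2:1]1.N=[C:5]=[O:6]>>[H]/N=[C:5](\[O:6][CH2:1][C:8]#[N:9])[N:7]=C`.

What does each molecule bring? The molecule `C=[N:7][C:8]1=[N:9][CH2:1]1` carries a three-membered ring of C8, N9 and C1, and N7 hangs on C8 from outside that ring. The other molecule, `N=[C:5]=[O:6]`, offers C5 and O6.

Which bonds must change to reach `[H]/N=[C:5](\[O:6][CH2:1][C:8]#[N:9])[N:7]=C`? Read them off the drawings. C5-N7 forms and C1-O6 forms. C1-N9 breaks, and N7-C8 breaks. That makes two new bonds and two bonds given up. C5-O6 drops to a single bond, and C8-N9 is drawn as a triple bond in the product, the cyano group at the end of the chain.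

Now the questions for you. How high is the barrier of this step? And how much does that number move when the level changes while the structures stay as optimised? Every number needs its convention, and here it is: barriers are counted from the separated molecules; unless something else is named they are given in electronic energy, in the gas phase, at B3LYP-D3(BJ)/def2-SVP.

At the geometry's own level, the climb comes out as a barrier of 33.3 kcal/mol in electronic energy above the separated molecules at B3LYP-D3(BJ)/def2-SVP in the gas phase. Take away only the correction term in the name, and you find a barrier of 38.6 kcal/mol in electronic energy above the separated molecules at B3LYP/def2-SVP//B3LYP-D3(BJ)/def2-SVP in the gas phase. Next in line stands a barrier of 43.5 kcal/mol in electronic energy above the separated molecules at M06-2X/def2-TZVP//B3LYP-D3(BJ)/def2-SVP in the gas phase. The fourth level yields a barrier of 40.0 kcal/mol in electronic energy above the separated molecules at ωB97M-V/def2-TZVP//B3LYP-D3(BJ)/def2-SVP in the gas phase.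

What are the shifts against the starting level? Take them in the same order. To begin, in electronic energy in the gas phase, the change from B3LYP-D3(BJ)/def2-SVP to B3LYP/def2-SVP//B3LYP-D3(BJ)/def2-SVP raises the barrier, counted from the separated molecules, by 5.3 kcal/mol. Then, in electronic energy in the gas phase, the change from B3LYP-D3(BJ)/def2-SVP to M06-2X/def2-TZVP//B3LYP-D3(BJ)/def2-SVP raises the barrier, counted from the separated molecules, by 10.2 kcal/mol. Finally, in electronic energy in the gas phase, the change from B3LYP-D3(BJ)/def2-SVP to ωB97M-V/def2-TZVP//B3LYP-D3(BJ)/def2-SVP raises the barrier, counted from the separated molecules, by 6.7 kcal/mol.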